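`[CH2:2]=[NH+:8][CH2-:7].CO/[CH:5]=[CH:6]/C`

Look at the drawing before anything else. On the alkene, C5 carries a methoxy group and C6 carries a methyl group. On the other partner, C2 and C7 are plain methylene ends, and N8 stands between them with one hydrogen and a formal positive charge, while C7 has a formal negative charge. Here is the step as drawn: `[CH2:2]=[NH+:8][CH2-:7].CO/[CH:5]=[CH:6]/C>>CO[C@H:5]1[CH2:7][NH:8][CH2:2][C@@H:6]1C`.

As drawn, from left to right, this step is a 1,3-dipolar cycloaddition of an azomethine ylide to an alkene.

What must change? C2-C6 forms and C7-C5 forms, so a ring closes, and the product is a five-membered ring that holds N8, with the methoxy and methyl groups on neighbouring carbons. C2-N8 drops to a single bond, and so does C6-C5.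

Now the calculation. The saddle point and the minima on both sides were optimised at B3LYP-D3(BJ)/def2-SVP in gas phase, and every other level you meet here is a single point on those geometries. At the saddle point the reacting atoms form a ring of five atoms, and the transition state is endo, with methyl as the reference group. So what can you ask? How high is the barrier at the geometry's own level? What do the other levels give for this one saddle point? And how far apart do the numbers lie?

One convention before the figures: unless something else is named, an energy here is an electronic energy at B3LYP-D3(BJ)/def2-SVP in the gas phase and a barrier is counted from the separated molecules. The starting figure is a 2.1 kcal/mol barrier in electronic energy above the separated molecules at B3LYP-D3(BJ)/def2-SVP in the gas phase.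

Now take the dispersion term away and keep the basis set. That level gives a 9.0 kcal/mol barrier in electronic energy above the separated molecules at B3LYP/def2-SVP//B3LYP-D3(BJ)/def2-SVP in the gas phase.

Next, put the dispersion term back and change the basis set. This time you get a 1.1 kcal/mol barrier in electronic energy above the separated molecules at B3LYP-D3(BJ)/6-31G(d)//B3LYP-D3(BJ)/def2-SVP in the gas phase. And if you start from the two partners lying side by side? Then the figure is a 4.0 kcal/mol barrier in electronic energy above the complex of the two partners at B3LYP-D3(BJ)/6-31G(d)//B3LYP-D3(BJ)/def2-SVP in the gas phase. One caution: in a basis of this size each partner borrows the other's basis functions once the two are close, which lowers the complex and the transition state by a few kcal/mol against the separated molecules (basis-set superposition).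

Two further levels remain. One of them gives a 4.1 kcal/mol barrier in electronic energy above the separated molecules at M06-2X/def2-TZVP//B3LYP-D3(BJ)/def2-SVP in the gas phase. The other gives a 4.1 kcal/mol barrier in electronic energy above the separated molecules at ωB97M-V/def2-TZVP//B3LYP-D3(BJ)/def2-SVP in the gas phase.

What about the whole step, from one side of the arrow to the other? Take the levels in the same order. The geometry's own level has a reaction energy of -62.5 kcal/mol in electronic energy between the separate, relaxed molecules of the two sides at B3LYP-D3(BJ)/def2-SVP in the gas phase. Next stands a reaction energy of -56.1 kcal/mol in electronic energy between the separate, relaxed molecules of the two sides at B3LYP/def2-SVP//B3LYP-D3(BJ)/def2-SVP in the gas phase. Then comes a reaction energy of -67.8 kcal/mol in electronic energy between the separate, relaxed molecules of the two sides at B3LYP-D3(BJ)/6-31G(d)//B3LYP-D3(BJ)/def2-SVP in the gas phase. The last two are a reaction energy of -66.9 kcal/mol in electronic energy between the separate, relaxed molecules of the two sides at M06-2X/def2-TZVP//B3LYP-D3(BJ)/def2-SVP in the gas phase and a reaction energy of -70.7 kcal/mol in electronic energy between the separate, relaxed molecules of the two sides at ωB97M-V/def2-TZVP//B3LYP-D3(BJ)/def2-SVP in the gas phase.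

Back to the barrier, then: how far does each level lie from the geometry's own? Begin with the dispersion term: at B3LYP-D3(BJ)/def2-SVP, in electronic energy, the D3(BJ) dispersion term lowers the barrier, counted from the separated molecules, by 6.9 kcal/mol. Now the two further levels. With B3LYP-D3(BJ)/def2-SVP as the reference, M06-2X/def2-TZVP//B3LYP-D3(BJ)/def2-SVP gives a barrier, counted from the separated molecules, that is 2.0 kcal/mol higher, in electronic energy in the gas phase. With B3LYP-D3(BJ)/def2-SVP as the reference, ωB97M-V/def2-TZVP//B3LYP-D3(BJ)/def2-SVP gives a barrier, counted from the separated molecules, that is 2.0 kcal/mol higher, in electronic energy in the gas phase.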